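Notes for later, one step of one path. Start at the reactant end, where nothing has changed yet: two partners, each with every bond as drawn. The whole step, with labels on the reacting atoms, is `CC[CH:7]=[N+:4]=[N-:2].C[C:9]1=[CH:8]C1>>CC[C@@H:7]1[N:4]=[N:2][C@@:9]2(C)C[C@@H:8]12`. As drawn, from left to right, this step is a 1,3-dipolar cycloaddition of a diazo compound to an alkene.

Take the diazo compound. It is diazopropane, with a chain of C7, N4 and N2: C7 is doubly bonded to N4, and N4 is doubly bonded to N2. N4 is drawn with the positive formal charge and N2 with the negative one. C7 bears one hydrogen and an ethyl group, and N2, at the other end of the chain, carries no substituent.

Now the alkene partner. It is methylcyclopropene, a three-membered ring of C8, C9 and one unlabelled methylene carbon, with the double bond between C8 and C9 inside that ring. C9 bears a methyl group and C8 bears one hydrogen, so the two alkene carbons carry different substituents. The methylene carbon sits next to both of them, bonded to each, and none of its bonds changes as drawn.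

What has to happen, read off the two sides: two bonds form. C7-C8 is a new bond, joining the ethyl-bearing carbon to the hydrogen-bearing alkene carbon. N2-C9 is a new bond, joining the terminal nitrogen to the methyl-bearing alkene carbon. C7-N4 drops to a single bond, and C8-C9 drops to a single bond. N4-N2 is drawn double on both sides. At the saddle point the reacting atoms form a ring of five atoms.

The product is drawn as two fused rings. One ring runs through C7, N4, N2, C9 and C8, and it shares the C8-C9 bond with the three-membered ring, which is still there with its methylene carbon. C7 keeps its ethyl group and its hydrogen, C9 keeps its methyl group, and C8 keeps its hydrogen. The formal charges of the diazo compound are gone, and the configuration is drawn at C7, C8 and C9.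

How far a bond has come means the share that it has made of its change in Wiberg bond order between the path's two ends; energies are electronic, at B3LYP-D3(BJ)/def2-SVP, in the gas phase, counted from the complex of the two partners. This step's barrier is 10.4 kcal/mol and its reaction energy -55.9 kcal/mol. The saddle point in numbers: C7-C8 2.30 Å (bond order 0.27) and N2-C9 2.43 Å (bond order 0.20). 23%: so far, on the mean, the two forming bonds have come at the saddle point; over 657 steps of the class, computed alike, the median is 34%, and the middle eight tenths run from 27% to 39%: this step lies under the lower end of that span. Cut in two at their median reaction energy, -23.3 kcal/mol, these steps part so: the more downhill half has its saddle points at a median of 32%, the other half at 37%: in this class the bonds have come less far at the saddle points of the more downhill steps; this step is of the more downhill half. Taken class by class, 87 classes computed alike: the classes' saddle points lie at a median of 27% in the third with the most downhill median reaction energies (-107.9 kcal/mol to -31.5 kcal/mol), 39% in the middle third, 51% in the third at the uphill end (-9.5 kcal/mol to +39.7 kcal/mol); this step's class, at -23.3 kcal/mol, belongs to the middle third; for related steps textbooks know this direction, the more downhill the earlier the saddle point, as the Hammond postulate. Within 7 points of the median of this step's class: there lie eight of ten or more of its steps, and so much a next step of the class has to allow for; less far the more downhill that next step is. B3LYP-D3(BJ)/def2-SVP puts this step's reaction energy too high: on the same geometries ωB97M-V/def2-TZVP gives -63.1 kcal/mol. At ωB97M-V/def2-TZVP the median reaction energy for this step's class would be about -31 kcal/mol in place of -23.3 kcal/mol.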